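Read as drawn, the two partners are `C[S:9]C` and `C[C:7](=[O:2])[O:5][OH:8]`. S9 carries two methyl groups and nothing else. In the peracid, O8 is the outer oxygen of the peroxide unit: it is bonded to H8 on one side and to O5 on the other, and O5 is attached to the acyl carbon C7, which also carries a methyl group and the doubly bonded O2. The products are `C[S:9](C)=[O:8]` and `C[C:7](=[O:5])[OH:2]`. To get there, S9-O8 forms and O8-O5 breaks, which moves the oxygen atom onto sulfur. In addition O8-H8 breaks and H8-O2 forms, which moves the hydrogen across to the former carbonyl oxygen. In the drawn acid, O2 bears the hydrogen and O5 is doubly bonded to C7.

From the structures alone, the forecaster reasoned that sulfur would act as a good nucleophile toward the outer peroxide oxygen. It thought the oxygen-oxygen bond weak and further weakened by the pull of the acetyl group. The barrier was therefore expected to be a moderate one for an oxygen transfer of this type. The forecaster assumed that the hydrogen shift would cost little and would merely trail the heavy-atom motion, so that O8-O5 should change before H8-O2. The forecaster argued that an easily broken peroxide bond and a strongly exothermic reaction should place the transition state early. It pictured the trailing hydrogen as a second stage of a path through one transition state, so the path was expected to run in two stages.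

Two conventions are needed to follow the path. For the energies, the level is B3LYP-D3(BJ)/def2-SVP in the gas phase and the energies are given in electronic energy, unless something else is named; a barrier is counted from the complex of the two partners. For the bonds, the bond orders are of Wiberg's kind, in the IAO basis and the charges are IAO charges.

At the reactant end of the stretch, the things to inspect are the distance between sulfur and the outer oxygen and the state of the peroxide link: at 2% of the stretch of the path in which the bonds change the electronic energy at B3LYP-D3(BJ)/def2-SVP in the gas phase is 6.8 kcal/mol above the complex of the two partners, with S9-O8 at 2.52 Å (bond order 0.09), H8-O2 at 1.78 Å (0.09), O8-H8 at 0.99 Å (0.75), O8-O5 at 1.48 Å (0.89).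

Where along this stretch does the energy reach its top? In the calculation, the transition state lies at 44% of the stretch of the path in which the bonds change. The climb to that point comes out as a 13.4 kcal/mol barrier in electronic energy above the complex of the two partners at B3LYP-D3(BJ)/def2-SVP in the gas phase. On the same geometries, the second level of theory gives a 20.1 kcal/mol barrier in electronic energy above the complex of the two partners at ωB97M-V/def2-TZVP//B3LYP-D3(BJ)/def2-SVP in the gas phase. Regarding the height, the blind forecast of 14.0 kcal/mol for the barrier in electronic energy above the complex of the two partners at B3LYP-D3(BJ)/def2-SVP in the gas phase came out 0.6 kcal/mol too high, which counts as a hit. The blind forecast that the transition state would be early holds: judged by how far the bond changes have come, the transition state is early.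

The next question is how the four bonds are distributed over the stretch. For the peroxide link, O8-O5 reaches half of its change at 44% of the stretch of the path in which the bonds change, and for the new bond to sulfur, S9-O8 reaches half of its change at 55% of that stretch. The two bonds to hydrogen are placed elsewhere: H8-O2 reaches half of its change at 87% of that stretch, and O8-H8 reaches half of its change at 89% of that stretch. Turning to the sequence: the blind forecast that O8-O5 would change before H8-O2 along the path holds: along the path O8-O5 changes before H8-O2. Along the path H8-O2 and O8-H8 change together.

What remains to be inspected is the product end, where the position of H8 between its two oxygen atoms is the quantity of interest: at 99% of the stretch of the path in which the bonds change the electronic energy at B3LYP-D3(BJ)/def2-SVP in the gas phase is 13.4 kcal/mol below the complex of the two partners, with S9-O8 at 1.66 Å (bond order 1.05), H8-O2 at 1.06 Å (0.63), O8-H8 at 1.49 Å (0.23), O8-O5 at 2.28 Å (0.04).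

On the shape of the path as a whole, the blind forecast that the path would run in two stages does not hold: the path has a single stage.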